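`COC(=O)Oc1ccc(/[N:4]=[C:3](\C)[N:5]=[N+:1]=[N-:6])cc1`

Let me read the structures. C3 carries a methyl group. C3 is double-bonded to N4 and singly bonded to N5. N4 carries a benzene ring, and that ring holds a methyl carbonate group at the position opposite N4. N5 starts an azide chain of three nitrogens: N5, N1 and N6. N1 has the formal positive charge and the end atom N6 has the formal negative charge.

Now I write the step down: `COC(=O)Oc1ccc(/[N:4]=[C:3](\C)[N:5]=[N+:1]=[N-:6])cc1>>COC(=O)Oc1ccc(-[n:4]2[c:3](C)[n:5][n:1][n:6]2)cc1`.

I compare the two sides. N4-N6 is the one new bond. C3-N5 gains double-bond character. N4-C3 drops to a single bond, and so does N5-N1. The drawn product holds a five-membered ring of N4, C3, N5, N1 and N6.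

As drawn, from left to right, this step is an azide-tetrazole ring closure.

I have the bonds, so I turn to the energies. How high is the saddle point of this step? How far does its barrier differ from level to level? And what is the reaction energy at each level?

I settle the geometry. The saddle point and the minima on both sides were optimised at B3LYP-D3(BJ)/def2-SVP. Every other level is a single point on those geometries. The level is B3LYP-D3(BJ)/def2-SVP in the gas phase and the energies are given in electronic energy, unless something else is named; a barrier is counted from the minimum at the reactant end of the path.

I fix my order now. The dispersion term comes first, then the other basis set, then three levels with other functionals. The shifts go ahead of the barriers.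

I start with the dispersion term. At B3LYP-D3(BJ)/def2-SVP, in electronic energy, the D3(BJ) dispersion term moves the barrier, counted from the minimum at the reactant end of the path, by 0.7 kcal/mol, which counts as about the same.

Now the other basis set. Set against B3LYP-D3(BJ)/def2-SVP, B3LYP-D3(BJ)/6-31G(d)//B3LYP-D3(BJ)/def2-SVP lowers the barrier, counted from the minimum at the reactant end of the path, by 1.9 kcal/mol, both in electronic energy in the gas phase.

I move on to the three other functionals, each with its own basis set. Set against B3LYP-D3(BJ)/def2-SVP, M06-2X/def2-TZVP//B3LYP-D3(BJ)/def2-SVP raises the barrier, counted from the minimum at the reactant end of the path, by 3.8 kcal/mol, both in electronic energy in the gas phase. Set against B3LYP-D3(BJ)/def2-SVP, PBE0-D3(BJ)/def2-TZVP//B3LYP-D3(BJ)/def2-SVP moves the barrier, counted from the minimum at the reactant end of the path, by 0.7 kcal/mol, which counts as about the same, both in electronic energy in the gas phase. Set against B3LYP-D3(BJ)/def2-SVP, ωB97X-D/6-311+G(d,p)//B3LYP-D3(BJ)/def2-SVP raises the barrier, counted from the minimum at the reactant end of the path, by 1.2 kcal/mol, both in electronic energy in the gas phase.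

That settles the shifts. Now I write the barriers themselves in the same order, with the level of the geometry at the head. With the saddle point and the minima on both sides kept as optimised at B3LYP-D3(BJ)/def2-SVP, the barrier in electronic energy above the minimum at the reactant end of the path in the gas phase comes to 14.1 kcal/mol at B3LYP-D3(BJ)/def2-SVP, 14.8 kcal/mol at B3LYP/def2-SVP, 12.2 kcal/mol at B3LYP-D3(BJ)/6-31G(d), 17.9 kcal/mol at M06-2X/def2-TZVP, 14.7 kcal/mol at PBE0-D3(BJ)/def2-TZVP and 15.3 kcal/mol at ωB97X-D/6-311+G(d,p).

The reaction energies remain, and I keep the same order. I begin with a reaction energy in electronic energy between the minima at the two ends of the path at B3LYP-D3(BJ)/def2-SVP in the gas phase that comes to -11.9 kcal/mol. Next comes a reaction energy in electronic energy between the minima at the two ends of the path at B3LYP/def2-SVP//B3LYP-D3(BJ)/def2-SVP in the gas phase that comes to -11.1 kcal/mol. The other basis set brings a reaction energy in electronic energy between the minima at the two ends of the path at B3LYP-D3(BJ)/6-31G(d)//B3LYP-D3(BJ)/def2-SVP in the gas phase that comes to -15.1 kcal/mol. Then I write down a reaction energy in electronic energy between the minima at the two ends of the path at M06-2X/def2-TZVP//B3LYP-D3(BJ)/def2-SVP in the gas phase that comes to -15.1 kcal/mol. After that I have a reaction energy in electronic energy between the minima at the two ends of the path at PBE0-D3(BJ)/def2-TZVP//B3LYP-D3(BJ)/def2-SVP in the gas phase that comes to -16.7 kcal/mol. I close with a reaction energy in electronic energy between the minima at the two ends of the path at ωB97X-D/6-311+G(d,p)//B3LYP-D3(BJ)/def2-SVP in the gas phase that comes to -16.8 kcal/mol.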